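Student: For `C=[C:2]=[N:1]C.[H]/N=[C:3](/C)[O:4]C>>[H]/N=[C:3](/C)[N:1](C)[C:2](=C)[O:4]C`, which bonds have to be made and broken, and what does the calculation give for the barrier of this step?

Tutor: C3-N1 and O4-C2 have to form, C3-O4 breaks, and N1-C2 drops to a single bond. A class here gathers steps in which the same bonds change; in this step a carbon-nitrogen bond forms, a carbon-oxygen bond forms, a carbon-oxygen bond breaks and a carbon-nitrogen double bond becomes a single bond; its fellow members are steps that start from two molecules, from a public data set, recomputed here. Of a structure only the changing bonds, and which of them have an atom in common, decide on membership; 10 non-hydrogen atoms is the largest member's size.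

Now the two molecules. In `C=[C:2]=[N:1]C` a chain of cumulated double bonds runs from a methylene end to C2 and on to N1; C2 carries no hydrogen, and N1 carries a methyl group. In `[H]/N=[C:3](/C)[O:4]C` the central atom is C3, which carries a methyl group, a double bond to a nitrogen with one hydrogen, and a single bond to O4; O4 carries a methyl group of its own. Two neighbouring atoms come from each molecule: N1 and C2 from the chain, C3 and O4 from the other partner. At the saddle point these reacting atoms form a ring of four atoms. The methoxy group on O4 ends up on C2. In the product `[H]/N=[C:3](/C)[N:1](C)[C:2](=C)[O:4]C`, C3 now bears N1 in place of O4, N1 now bears C3 beside its methyl group and C2, and C2 now bears O4 beside its methylene end and N1.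

The geometries come from B3LYP-D3(BJ)/def2-SVP; the barriers, electronic energies in the gas phase, count from the separated molecules. This step's barrier reads 43.4 kcal/mol at B3LYP-D3(BJ)/def2-SVP and 46.9 kcal/mol at ωB97M-V/def2-TZVP, a move by +3.5 kcal/mol. Of its class 70 steps are computed alike: for them that move has a median of +4.3 kcal/mol, and eight of ten lie between +2.3 kcal/mol and +7.9 kcal/mol: this step lies inside that span. What carries over to a next step computed alike is the barrier at B3LYP-D3(BJ)/def2-SVP plus the class's median, with an allowance of 3.6 kcal/mol, as an estimate of the barrier at ωB97M-V/def2-TZVP: the sum lay that near in eight of ten or more of the steps counted. This step itself: 43.4 kcal/mol at B3LYP-D3(BJ)/def2-SVP against 46.9 kcal/mol at ωB97M-V/def2-TZVP, 3.5 kcal/mol apart; with the median added 47.7 kcal/mol, 0.8 kcal/mol apart: within the allowance. This step is itself among the 70 steps counted.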